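How far apart do the two ways lie in which `C1CC1/[CH:1]=[CH:4]/[CH:5]=[CH2:6]` and `N#C/[CH:9]=[CH:2]/C#N` can join into a six-membered ring?

Begin with the atoms. The diene is the four-carbon chain C1, C4, C5, C6, with a cyclopropyl group on C1 and a bare methylene end at C6. Its partner is a two-carbon alkene, C9 and C2, and each of these carbons holds one cyano group. The cyclopropyl group and the two cyano groups stand outside the reacting atoms, and none of their bonds changes.

Which bonds change? C6 joins C9 and C1 joins C2, and these two new bonds close the ring. C5-C4 rises to a double bond. C6-C5 drops to a single bond, C4-C1 drops to a single bond, and C9-C2 drops to a single bond. Nothing breaks outright. The whole change reads `C1CC1/[CH:1]=[CH:4]/[CH:5]=[CH2:6].N#C/[CH:9]=[CH:2]/C#N>>N#C[C@@H:9]1[CH2:6][CH:5]=[CH:4][C@@H:1](C2CC2)[C@H:2]1C#N`.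

Where, then, is the fork? It cannot lie in the bonds, for both paths make the same ones. Three ring carbons, C1, C2 and C9, become stereocentres. Path 2 ends in `N#C[C@H:2]1[C@H:9](C#N)[CH2:6][CH:5]=[CH:4][C@H:1]1C1CC1`, and path 1 ends in `N#C[C@@H:2]1[C@@H:9](C#N)[CH2:6][CH:5]=[CH:4][C@H:1]1C1CC1`. Read side by side, the two products share their arrangement at C1 and differ at C2 and at C9. Three questions are open. How high is the barrier on each path? Does the gap between them name one path? And what differs between the two transition states?

On both paths the reacting atoms form a ring of six atoms at the transition state, and the climb to that ring comes next. Unless something else is named, an energy here is an electronic energy at ωB97M-V/def2-TZVP on geometries from B3LYP-D3(BJ)/def2-SVP in the gas phase, and a barrier is counted from the separated molecules. For the two paths, the barrier in electronic energy above the separated molecules at ωB97M-V/def2-TZVP//B3LYP-D3(BJ)/def2-SVP in the gas phase on path 1, 14.6 kcal/mol, and that on path 2, 13.8 kcal/mol, are about the same. Set directly against each other, the barrier in electronic energy above the separated molecules at ωB97M-V/def2-TZVP//B3LYP-D3(BJ)/def2-SVP in the gas phase of path 2 and that of path 1 lie 0.8 kcal/mol apart, which counts as about the same.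

Does that gap settle the fork? On these energies, path 2 and path 1 lie too close to name a winner.

Now the two saddle points themselves, starting from how their bonds and atoms compare. By bond order is meant the Wiberg bond order in the IAO basis, by charge the IAO charge, at B3LYP-D3(BJ)/def2-SVP. How far has each path travelled from the separated molecules at its saddle point? In the calculation, the transition state is early in both paths. And what of the progress of the two new bonds and the charges on the four atoms that carry them? Here the two paths are about the same in the mean share of their change in bond order that the two forming bonds have made, the charge on C6, the charge on C1, the charge on C9 and the charge on C2, all at the transition state.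

One measure still sets the two saddle points apart: how evenly the two new bonds are forming. On that count, the synchronicity at the transition state of path 1, 0.84, is smaller than that at the transition state of path 2, 0.90.

What of the two products, with their different arrangements at C2 and C9? Once the ring is closed, the reaction energy in electronic energy between the separate, relaxed molecules of the two sides at ωB97M-V/def2-TZVP//B3LYP-D3(BJ)/def2-SVP in the gas phase on path 1, -47.0 kcal/mol, is higher than that on path 2, -48.3 kcal/mol.

The method that supplied the geometries has its own pair of barriers, and the barrier in electronic energy above the separated molecules at B3LYP-D3(BJ)/def2-SVP in the gas phase on path 1, 9.2 kcal/mol, and that on path 2, 8.6 kcal/mol, are about the same.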